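`C=C/[CH:5]=[CH:3]\[CH:9]=[CH:2]/[CH2:1]C1CCC1>>C=C[CH2:5]/[CH:3]=[CH:9]\[CH:2]=[CH:1]\C1CCC1`

`C=C/[CH:5]=[CH:3]\[CH:9]=[CH:2]/[CH2:1]Cc1ccccc1>>C=C[CH2:5]/[CH:3]=[CH:9]\[CH:2]=[CH:1]\Cc1ccccc1`

One class holds both reactions shown: taken from left to right as drawn, either one is a [1,5]-sigmatropic hydrogen shift.

The cyclobutyl member and the benzyl member share one open chain of seven carbon atoms, with a vinyl group on C5 and the named atoms in the sequence C5, C3, C9, C2, C1. On the left-hand side of each reaction, C5-C3 and C9-C2 are double bonds, and C1 is a saturated carbon bearing H1. On the right-hand side, the former H1 stands on C5, which is saturated, and C1 is a doubly bonded carbon. The H1-C5 bond is new, and the H1-C1 bond is gone. C1-C2 rises to a double bond, as does C9-C3. C2-C9 drops to a single bond, as does C3-C5. The one group that differs stands on C1 on both sides of each reaction, and C1 is an atom whose bonds change. In the cyclobutyl member, that group is a four-membered carbon ring joined to C1 through one of its ring atoms. In the benzyl member, it is joined to C1 through its methylene carbon, and the benzene ring is attached to that methylene carbon.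

Two reaction energies within 1.0 kcal/mol of each other are too close to call; otherwise the more negative one is named as the lower; either member's reaction energy is a difference between the reactant and the product, each at its lowest located minimum: right-hand side less left-hand side; the structures of reactants and products were optimised once, at B3LYP-D3(BJ)/def2-SVP, and both levels use them; the reaction energies compared are electronic ones, for the gas phase.

The cyclobutyl member has a reaction energy of 3.7 kcal/mol at B3LYP/def2-SVP, the benzyl member one of 2.3 kcal/mol; the two differ by 1.4 kcal/mol, with the benzyl member the lower.

For the reaction energy at B3LYP-D3(BJ)/def2-SVP the calculation returns 4.9 kcal/mol for the cyclobutyl member and 6.8 kcal/mol for the benzyl member: the cyclobutyl member is lower in reaction energy by 1.9 kcal/mol.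

On paper, the benzyl member's reaction forwards and the cyclobutyl member's backwards add up to an exchange, whose energy is the benzyl member's reaction energy less the cyclobutyl member's.

As the level changes, the cyclobutyl member's reaction energy shifts by +1.2 kcal/mol, the benzyl member's by +4.5 kcal/mol; the difference was -1.4 kcal/mol and becomes +1.9 kcal/mol: a change of 3.3 kcal/mol.

For 243 counted pairs from 139 reactions of the class, 0.4 kcal/mol is the median size of a difference's change, 0.7 kcal/mol that of a reaction energy's shift; in eight pairs out of ten the change is 1.1 kcal/mol or less; ranking is possible at B3LYP/def2-SVP for 134 pairs: at B3LYP-D3(BJ)/def2-SVP the ranking comes out the same in 117, opposite in 2, too close to call in 15; this pair is one of the pairs counted for the class.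

If a pair is a new one of this class, no correction is applied: the difference at B3LYP/def2-SVP is taken over at B3LYP-D3(BJ)/def2-SVP, and eight times out of ten that misses by 1.1 kcal/mol or less; in 117 of the 134 ranked pairs the lower member stays the same; a difference changes by 0.4 kcal/mol in the median, a reaction energy on its own shifts by 0.7 kcal/mol: more, though not twice as much; the counts compare one setting with the other and give no verdict on either level.

The rule, applied to this pair, misses by 3.3 kcal/mol, outside the 1.1 kcal/mol allowed; and the lower reaction energy passes from the benzyl member to the cyclobutyl member between B3LYP/def2-SVP and B3LYP-D3(BJ)/def2-SVP.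

How often such an estimate holds was counted on some computed cases of the class; for further cases it may hold less often.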